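The forecaster saw the structures of reactant and product, the bonds that change, the level, the medium and what was asked; it saw no number of the calculation. The step as drawn is `CCC(=O)[C:1](/[CH:5]=[N:8]/C)=[C:9](\C)[CH3:7]>>CCC(=O)/[C:1](=[CH:5]/[NH:8]C)[C:9](C)=[CH2:7]`. The step drawn here, read from left to right, is a [1,5] sigmatropic shift of hydrogen from a methyl group, cis to the imine carbon and facing the lone pair of nitrogen, to the nitrogen of a 1-azadiene, giving a dienamine.

In the reactant, H7 sits on C7, the carbon of a methyl group attached to C9. C9 also bears a second methyl group and is doubly bonded to C1. C1 carries the ketone carbonyl and the imine carbon C5, and C5 is doubly bonded to N8, which bears a methyl group of its own. H7 thus moves along the five-atom chain C7, C9, C1, C5, N8. H7-C7 breaks and the new bond H7-N8 forms. Along the chain, C7-C9 rises to a double bond, C9-C1 drops to a single bond, C1-C5 rises to a double bond and C5-N8 drops to a single bond.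

The forecaster reasoned that a shift to nitrogen should cost somewhat less than an all-carbon shift, because nitrogen would be the better acceptor of hydrogen and the forming bond would be short and strong. The forecaster judged the conversion of imine to enamine to be roughly thermoneutral or slightly uphill. The forecaster concluded with one figure for the barrier. H7 should stand nearly midway between C7 and N8 at the transition state. The forecaster reasoned that the forming bond would be the shorter of the two, because of the smaller radius of nitrogen. The forecaster argued that a nearly thermoneutral step should place the transition state centrally along the path.

The calculation locates a transition state with a single imaginary frequency of 1707i cm-1. Energies come next, and energies are given in electronic energy at ωB97M-V/def2-TZVP//B3LYP-D3(BJ)/def2-SVP in the gas phase and a barrier is counted from the minimum at the reactant end of the path, unless something else is named. The climb to this saddle point comes out as a 23.4 kcal/mol barrier above the minimum at the reactant end of the path, in electronic energy at ωB97M-V/def2-TZVP//B3LYP-D3(BJ)/def2-SVP in the gas phase. The blind forecast of 30.0 kcal/mol for the barrier in electronic energy above the minimum at the reactant end of the path at ωB97M-V/def2-TZVP//B3LYP-D3(BJ)/def2-SVP in the gas phase proved 6.6 kcal/mol too high. The step as a whole comes with a -5.1 kcal/mol reaction energy between the minima at the two ends of the path, in electronic energy at ωB97M-V/def2-TZVP//B3LYP-D3(BJ)/def2-SVP in the gas phase.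

Now the geometry of the migrating hydrogen. The bond that breaks starts from H7-C7 at 1.10 Å at the reactant end of the path, and the saddle point has H7-C7 at 1.37 Å at the transition state. The forecast of 1.40 Å for H7-C7 proved 0.03 Å too long, which counts as a hit. On the nitrogen side, the saddle point has H7-N8 at 1.35 Å. The forecast of 1.30 Å for H7-N8 proved 0.05 Å too short, which counts as a hit. The bond then settles at H7-N8 at 1.02 Å at the product end of the path. Motion across the saddle point divides between the bonds to hydrogen: H7-C7 makes up 47% of the stretching of the two forming and breaking bonds in the imaginary mode, and H7-N8 makes up 53% of the stretching of the two forming and breaking bonds in the imaginary mode.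

Charges are IAO charges and bond orders are Wiberg bond orders in the IAO basis, at B3LYP-D3(BJ)/def2-SVP. The migrating hydrogen appears as H7 with a charge of 0.16 e at the reactant end of the path, then as H7 with a charge of 0.22 e at the transition state. The carbon it leaves appears as C7 with a charge of -0.39 e at the reactant end of the path, then as C7 with a charge of -0.46 e at the transition state. The nitrogen it approaches appears as N8 with a charge of -0.28 e at the reactant end of the path, then as N8 with a charge of -0.25 e at the transition state.

Along the path the bonds change in one stage. On the side of C7, the chain at the saddle point shows C7-C9 with a bond order of 1.34 at the transition state and C9-C1 with a bond order of 1.37. On the side of N8, it shows C1-C5 with a bond order of 1.23 and C5-N8 with a bond order of 1.63. The bonds to hydrogen show H7-C7 with a bond order of 0.46 and H7-N8 with a bond order of 0.42. How far have these two come? H7-C7 stands at 51% of its change in bond order, and H7-N8 stands at 47% of its change in bond order. On average the two forming and breaking bonds stand at 49% of their change in bond order, with a synchronicity of 0.96 at the transition state. The blind forecast that the transition state would be central holds: this is a central transition state.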